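Read off the drawing of `C[N:2]=[N+:5]=[N-:6].CO[C:9]1=[CH:4]CCC1=O>>CO[C@:9]12C(=O)CC[C@H:4]1[N:6]=[N:5][N:2]2C`, the azide carries a methyl group on N2; N6 is its terminal nitrogen, with the formal negative charge, and N5 between them bears the formal positive charge. The other reactant is a five-membered carbocycle. In it, C9 carries a methoxy group and stands next to the ketone carbon, while C4, at the other end of the carbon-carbon double bond, carries one hydrogen and stands next to a ring methylene group. As drawn, the methyl-bearing N2 goes to the methoxy-bearing C9, and N6 goes to C4. Two bonds form: N2-C9 and N6-C4. C9-C4 drops to a single bond. N2-N5 drops to a single bond. The new five-membered ring is made of N2, N5, N6, C4 and C9, and it shares C9 and C4 with the carbocycle. In the product, C9 holds the methoxy oxygen, N2, the ketone carbon and C4, and C4 keeps its hydrogen. The step drawn here, read from left to right, is a 1,3-dipolar cycloaddition of an azide to an alkene.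

The drawing leaves open how high the step stands and how the two new bonds share out the path. For the energies that come up, unless something else is named, barriers are counted from the complex of the two partners and given in electronic energy, in the gas phase, at B3LYP-D3(BJ)/def2-SVP. The charges are IAO charges and the bond orders are of Wiberg's kind, in the IAO basis. In the calculation, with attention on N2 and C9 and on N6 and C4, the point at 2% of the stretch of the path in which the bonds change has an electronic energy at B3LYP-D3(BJ)/def2-SVP in the gas phase of 9.2 kcal/mol above the complex of the two partners, with 2.58 Å for N2-C9 (bond order 0.04), 2.52 Å for N6-C4 (0.07).

Where does the transition state lie on this path? The transition state is reached at 39% of the stretch of the path in which the bonds change. How high does it stand? The calculation gives an 18.7 kcal/mol barrier in electronic energy above the complex of the two partners at B3LYP-D3(BJ)/def2-SVP in the gas phase. Beside it stands a 23.0 kcal/mol barrier in electronic energy above the complex of the two partners at ωB97M-V/def2-TZVP//B3LYP-D3(BJ)/def2-SVP in the gas phase. How far have the bond changes come at that structure? Judged by how far the bond changes have come at the transition state, 35% on average (under 40% early, over 60% late), the transition state is early; the per cent of the stretch says where it lies on the way, which is another measure. Which of the two new bonds has come further there? N6-C4 is further along than N2-C9 at the transition state.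

Do N2-C9 and N6-C4 change together or one after the other? Along the path N2-C9 lags behind N6-C4. In figures, N6-C4 has made half of its change by 41% of the stretch of the path in which the bonds change, and N2-C9 has made half of its change by 68% of that stretch. The path runs in one stage.

Look next at the same two atom pairs, N2 with C9 and N6 with C4: the point at 75% of the stretch of the path in which the bonds change has an electronic energy at B3LYP-D3(BJ)/def2-SVP in the gas phase of 6.8 kcal/mol above the complex of the two partners, with 1.92 Å for N2-C9 (bond order 0.56), 1.53 Å for N6-C4 (0.91). The path goes on beyond the point at 75% of that stretch: the energy there is still 21.6 kcal/mol above the minimum at the product end of the path. The step as a whole comes out with a reaction energy of -14.8 kcal/mol in electronic energy between the minima at the two ends of the path at B3LYP-D3(BJ)/def2-SVP in the gas phase.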